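Step notes, a methyl radical going onto the ring: `Cn1c(CNCCNc2ccnc3cc(Cl)ccc23)cc(=O)[c:2](O)[cH:6]1.[CH3:5]>>CN1C(CNCCNc2ccnc3cc(Cl)ccc23)=CC(=O)[C:2](O)[C@@H:6]1[CH3:5]`. The ring has six atoms, one of them nitrogen. That nitrogen carries a methyl group, and one ring carbon bonded to it carries the long amine side chain. The reacting ring atom is C6, which bears one hydrogen and is bonded to the ring nitrogen and to C2. C2 carries a hydroxyl group, and its other ring neighbour is the carbonyl carbon. C5 is the carbon of the methyl radical.

As drawn, the step is an addition of a small carbon radical to a carbon of a six-membered aromatic ring.

One bond forms, C6-C5, and none breaks as drawn. C6-C2 belongs to the aromatic ring on the left and drops to a single bond on the right, where C2 is drawn as the radical carbon with its hydroxyl group in place.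

Two questions are open from the drawing. How close do C5 and C6 stand at the transition state? And how much of the change in C6-C2 shows there?

The optimised structure has C6-C5 measuring 2.25 Å at the transition state, and beside it stands C6-C5 measuring 1.54 Å at the product end of the path. For the ring bond, the three structures carry C6-C2 measuring 1.35 Å at the reactant end of the path, C6-C2 measuring 1.38 Å at the transition state and C6-C2 measuring 1.48 Å at the product end of the path.

Now the energy: how high is the climb, and where does the step finish? For the numbers, gas-phase free energy (298 K, 1 atm, low modes after Grimme) is meant, and barriers count from the separated molecules, unless said otherwise. OrbMol v2, a neural network potential, gave the geometries and energies. The step has a barrier that comes to 16.6 kcal/mol. It closes with a -13.2 kcal/mol reaction energy between the separate, relaxed molecules of the two sides. Only one starting conformer was followed. The potential was trained to reproduce ωB97M-V/def2-TZVPD results. A fit to DFT on like steps raised the energy of the separated reactants by four tenths of a kcal/mol.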